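`C[C:5]#[CH:2].C1CCC([S:7][OH:8])C1`

Which of the bonds C5-H8, C2-S7 and O8-H8 have to be made, and which broken, in `C[C:5]#[CH:2].C1CCC([S:7][OH:8])C1>>C/[CH:5]=[CH:2]/[S@:7](C1CCCC1)=[O:8]`? As drawn, from left to right, this step is a syn addition of a sulfenic acid to an alkyne over five centres, giving the vinyl sulfoxide. Compare the two sides and you have the answer: C5-H8 and C2-S7 are new on the product side, and O8-H8 is gone. H8 passes from O8 to C5. What are you looking at on the left? One molecule is propyne, `[CH:2]#[C:5]C`, with a methyl group on C5 and one hydrogen on the end carbon C2, the two carbons joined by a triple bond. The other is cyclopentanesulfenic acid, `[OH:8][S:7]C1CCCC1`: S7 carries a cyclopentyl group and O8, and O8 carries H8. And on the right? You find one molecule, the vinyl sulfoxide `C/[CH:5]=[CH:2]/[S@@:7](=[O:8])C1CCCC1`. C5-C2 is a double bond there; C5 holds the methyl group and the former H8, while C2 holds its hydrogen and S7. Sulfur bears three partners, the cyclopentyl group, C2 and O8, and the sulfur-oxygen bond is drawn double where it was drawn single. O8 ends with no hydrogen. The drawing gives the alkene as trans, with the methyl group and sulfur on opposite sides, and gives S7 a defined configuration.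

One set of geometries, optimised at B3LYP-D3(BJ)/def2-SVP, serves both levels; reaction energies are differences between the separate, relaxed molecules of the two sides; the comparison is of electronic energies in the gas phase. The reaction energy of this step is -27.7 kcal/mol at B3LYP-D3(BJ)/def2-SVP, -32.4 kcal/mol at B3LYP-D3(BJ)/def2-TZVP: a shift of -4.7 kcal/mol. Over 289 counted steps of this class, shifts run from -6.6 kcal/mol to -4.5 kcal/mol in eight cases of ten, with a median of -5.9 kcal/mol; this step is among those counted and lies inside that span. For a further step in this class, the class's rule gives that step's reaction energy at B3LYP-D3(BJ)/def2-TZVP as the one at B3LYP-D3(BJ)/def2-SVP less 5.9 kcal/mol; 1.4 kcal/mol is the margin, that span's farthest reach from its median; the margin is on the shift between the two levels alone, not on how accurate either level is. Worked on this step, -27.7 kcal/mol less 5.9 kcal/mol makes -33.6 kcal/mol; the calculation at B3LYP-D3(BJ)/def2-TZVP has -32.4 kcal/mol, a gap of 1.2 kcal/mol, inside the margin.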